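`O=[c:3]1[o:5][n:9][c:6](-[c:7]2cccc(Cc3ccccc3)c2)[o:1]1`

C7-N9 has to be made and C7-C6, N9-O5 and C3-O1 have to be broken in `O=[c:3]1[o:5][n:9][c:6](-[c:7]2cccc(Cc3ccccc3)c2)[o:1]1>>O=[C:3]=[O:5].c1ccc(Cc2ccc[c:7]([N:9]=[C:6]=[O:1])c2)cc1`, but what does its barrier come to in two kinds of calculation, and what does that say for a next step of its kind?

As drawn, from left to right, this step is a loss of carbon dioxide from a dioxazolone to an isocyanate (the Lossen type).

Start with the reactant, `O=[c:3]1[o:5][n:9][c:6](-[c:7]2cccc(Cc3ccccc3)c2)[o:1]1`. Its ring has five atoms, in the order C3, O5, N9, C6, O1, and O1 closes back onto C3. C3 is a carbonyl carbon: besides O5 and O1 it bears an oxygen outside the ring by a double bond. O5 links C3 to N9, and N9 is joined to C6 within the ring. C6 stands between N9 and O1 and holds the one substituent of the ring, an aryl group, through C7-C6. That aryl group is a benzene ring attached at C7. Meta to C7, the same benzene ring carries a benzyl group, a methylene bridge to another phenyl ring. None of the bonds of the benzyl group stands among those that change.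

Three bonds break. C7-C6 is lost, and the ring opens at N9-O5 and at C3-O1. One new bond forms, C7-N9, and the aryl group now stands on nitrogen. C6-O1 rises to a double bond, and O5-C3 rises to a double bond. C3 departs with its two oxygens as `O=C=O`. The other product is `[O:1]=[C:6]=[N:9][c:7]1cccc(Cc2ccccc2)c1`, in which N9 bears C7 and C6, and C6 bears N9 and O1.

Gas phase, electronic energies, barriers from the reactant at its lowest located minimum; the geometries come from B3LYP-D3(BJ)/def2-SVP. The barrier of this step: 42.0 kcal/mol at B3LYP-D3(BJ)/def2-SVP; 37.6 kcal/mol at B3LYP-D3(BJ)/def2-TZVP; the move, -4.4 kcal/mol. In its class, 132 steps computed alike, the same change comes to -3.9 kcal/mol in the median and to between -4.5 kcal/mol and -3.1 kcal/mol in eight of ten: this step lies inside that span. A next step of this class computed alike: its barrier at B3LYP-D3(BJ)/def2-SVP plus the class's median, give or take 0.8 kcal/mol, is what to expect at B3LYP-D3(BJ)/def2-TZVP: it held in eight of ten or more of these steps. This step's own sum, 38.1 kcal/mol, misses its barrier at B3LYP-D3(BJ)/def2-TZVP by 0.5 kcal/mol: within the allowance. On the same geometries the more reliable ωB97M-V/def2-TZVP gives this step a barrier of 45.0 kcal/mol.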